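The question is how high the barrier of the step `C/[N:4]=[N+:8](\C)[N-:3]C(=O)C(F)(F)F.C[C:2](CC#N)=[CH2:5]>>C[N:4]1[N:8](C)[N:3](C(=O)C(F)(F)F)[C@@:2](C)(CC#N)[CH2:5]1` stands, and from where and in which kind of energy it is counted.

N3 bears the trifluoroacetyl group, while N4 and N8 each bear a methyl group. C2 bears a methyl group and a cyanomethyl group, and C5 is the unsubstituted methylene end of the alkene. N4-C5 and N3-C2 are the new bonds. N4-N8 drops to a single bond, and C5-C2 drops to a single bond. The drawn product holds a five-membered ring of three nitrogens and two carbons.

As drawn, from left to right, this step is a 1,3-dipolar cycloaddition of an azimine to an alkene.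

The forecaster reasoned that the alkene would be only weakly activated, with its cyano group insulated by a methylene. The forecaster expected the step to rely on the intrinsic reactivity of the azimine. The forecaster thought that building a fully substituted carbon at C2 would cost some energy. For the reaction energy, the forecaster expected the delocalization of the dipole to be lost. The forecaster argued that the weak nitrogen-nitrogen bonds of the product ring would temper the energy released.

Now the energies. What follows is electronic energy at ωB97M-V/def2-TZVP on geometries from B3LYP-D3(BJ)/def2-SVP in the gas phase wherever nothing else is named, with each barrier counted from the separated molecules. The calculation finds a 13.2 kcal/mol barrier in electronic energy above the separated molecules at ωB97M-V/def2-TZVP//B3LYP-D3(BJ)/def2-SVP in the gas phase. The blind forecast of 21.0 kcal/mol for the barrier in electronic energy above the separated molecules at ωB97M-V/def2-TZVP//B3LYP-D3(BJ)/def2-SVP in the gas phase lies 7.8 kcal/mol over the calculated value.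

The ladder of energy kinds goes on from there. Its next rung is a 14.8 kcal/mol barrier in electronic energy with zero-point energy above the separated molecules at ωB97M-V/def2-TZVP//B3LYP-D3(BJ)/def2-SVP in the gas phase. Then comes a 14.0 kcal/mol barrier in enthalpy above the separated molecules at ωB97M-V/def2-TZVP//B3LYP-D3(BJ)/def2-SVP in the gas phase. The next rung is a 29.8 kcal/mol barrier in free energy (harmonic, 1 atm) above the separated molecules at ωB97M-V/def2-TZVP//B3LYP-D3(BJ)/def2-SVP in the gas phase.

The treatment of low modes after Grimme gives each vibration an entropy between that of a harmonic oscillator and that of a free rotor, closer to the rotor the softer the vibration, while zero-point energy and enthalpy stay harmonic. This treatment yields a 29.8 kcal/mol barrier in free energy (low modes after Grimme, 1 atm) above the separated molecules at ωB97M-V/def2-TZVP//B3LYP-D3(BJ)/def2-SVP in the gas phase. The other standard state brings a 28.0 kcal/mol barrier in free energy (harmonic, 1 M) above the separated molecules at ωB97M-V/def2-TZVP//B3LYP-D3(BJ)/def2-SVP in the gas phase. Its counterpart is a 28.0 kcal/mol barrier in free energy (low modes after Grimme, 1 M) above the separated molecules at ωB97M-V/def2-TZVP//B3LYP-D3(BJ)/def2-SVP in the gas phase.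

A second count opens with a 17.5 kcal/mol barrier in electronic energy above the complex of the two partners at ωB97M-V/def2-TZVP//B3LYP-D3(BJ)/def2-SVP in the gas phase. Beside it stands a 17.0 kcal/mol barrier in enthalpy above the complex of the two partners at ωB97M-V/def2-TZVP//B3LYP-D3(BJ)/def2-SVP in the gas phase. The same zero carries a 21.3 kcal/mol barrier in free energy (harmonic, 1 atm) above the complex of the two partners at ωB97M-V/def2-TZVP//B3LYP-D3(BJ)/def2-SVP in the gas phase. The calculation also has a 19.9 kcal/mol barrier in free energy (low modes after Grimme, 1 atm) above the complex of the two partners at ωB97M-V/def2-TZVP//B3LYP-D3(BJ)/def2-SVP in the gas phase.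

How far apart do the two zeros lie? Counted from the complex of the two partners the barrier in electronic energy at B3LYP-D3(BJ)/def2-SVP in the gas phase is 8.3 kcal/mol higher than counted from the separated molecules. One caution: in a basis of this size each partner borrows the other's basis functions once the two are close, which lowers the complex and the transition state by a few kcal/mol against the separated molecules (basis-set superposition).

Where does the step lead? The path ends with a reaction energy in electronic energy between the minima at the two ends of the path at ωB97M-V/def2-TZVP//B3LYP-D3(BJ)/def2-SVP in the gas phase that comes to -38.9 kcal/mol. The geometry calculation has a reaction energy in electronic energy between the minima at the two ends of the path at B3LYP-D3(BJ)/def2-SVP in the gas phase that comes to -34.5 kcal/mol. The two sides show a reaction energy in electronic energy between the separate, relaxed molecules of the two sides at ωB97M-V/def2-TZVP//B3LYP-D3(BJ)/def2-SVP in the gas phase that comes to -45.9 kcal/mol. The blind forecast of -30.0 kcal/mol for the reaction energy in electronic energy between the separate, relaxed molecules of the two sides at ωB97M-V/def2-TZVP//B3LYP-D3(BJ)/def2-SVP in the gas phase lies 15.9 kcal/mol over the calculated value.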